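Question: what barrier and what reaction energy does the step `CS[C:7](=[S:8])[O:5][CH2:6]/[CH:2]=[CH:3]/c1cccc([N+](=O)[O-])c1>>CS[C:7]([S:8][C@@H:3](c1cccc([N+](=O)[O-])c1)[CH:2]=[CH2:6])=[O:5]` have at each level applied to its saddle point?

S8-C3 has to form and O5-C6 has to break. In the reactant S8 is the sulfur double-bonded to C7, and C3 is the alkene carbon that carries the ring with the nitro group. O5 joins C7 to the methylene carbon C6, and C6 is joined to C2. The two bonds do not change alone: C7-O5 rises to a double bond and S8-C7 drops to a single bond, while C6-C2 rises to a double bond and C2-C3 drops to a single bond. The methylthio group stays on C7 throughout. In the product C6 is a terminal methylene end, and C3 bears S8, C2, one hydrogen and the ring with the nitro group.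

The step drawn here, read from left to right, is a [3,3] rearrangement of an O-allylic thiono compound to the S-allylic thiolo compound, drawn as one step.

At the saddle point the reacting atoms S8, C7, O5, C6, C2 and C3 form a ring of six atoms, with a boat shape. This saddle point and the minima on both sides were optimised at B3LYP-D3(BJ)/def2-SVP, and every other level is a single point on those geometries. How high is the barrier at the level of the geometry, and what is the reaction energy there? What do the single points give for the same two quantities, and how far does each barrier lie from that of the geometry's own level?

The level is B3LYP-D3(BJ)/def2-SVP in the gas phase, the energies are given in electronic energy and a barrier is counted from the reactant at its lowest located minimum, unless something else is named. The geometry's own level gives a barrier that comes to 24.0 kcal/mol above the reactant at its lowest located minimum, in electronic energy at B3LYP-D3(BJ)/def2-SVP in the gas phase. For the step as a whole it gives a -6.7 kcal/mol reaction energy between the reactant and the product, each at its lowest located minimum, in electronic energy at B3LYP-D3(BJ)/def2-SVP in the gas phase.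

Now the single points, taking the one with the same B3LYP name at the start. It gives a barrier that comes to 30.6 kcal/mol above the reactant at its lowest located minimum, in electronic energy at B3LYP/6-31G(d)//B3LYP-D3(BJ)/def2-SVP in the gas phase. The step as a whole comes out with a -3.9 kcal/mol reaction energy between the reactant and the product, each at its lowest located minimum, in electronic energy at B3LYP/6-31G(d)//B3LYP-D3(BJ)/def2-SVP in the gas phase. Set against B3LYP-D3(BJ)/def2-SVP, B3LYP/6-31G(d)//B3LYP-D3(BJ)/def2-SVP raises the barrier, counted from the reactant at its lowest located minimum, by 6.6 kcal/mol; both barriers are in electronic energy in the gas phase.

The remaining single point gives a barrier that comes to 34.0 kcal/mol above the reactant at its lowest located minimum, in electronic energy at M06-2X/6-31G(d)//B3LYP-D3(BJ)/def2-SVP in the gas phase. Its figure for the step as a whole is a -4.8 kcal/mol reaction energy between the reactant and the product, each at its lowest located minimum, in electronic energy at M06-2X/6-31G(d)//B3LYP-D3(BJ)/def2-SVP in the gas phase. Set against B3LYP-D3(BJ)/def2-SVP, M06-2X/6-31G(d)//B3LYP-D3(BJ)/def2-SVP raises the barrier, counted from the reactant at its lowest located minimum, by 10.0 kcal/mol; both barriers are in electronic energy in the gas phase.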